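`C/[N:2]=[CH:1]/[O:9][c:6]1ccc(-c2ccccc2)cn1`

A methyl group sits on N2 and a hydrogen on C1 in the step drawn as `C/[N:2]=[CH:1]/[O:9][c:6]1ccc(-c2ccccc2)cn1>>C[N:2]([CH:1]=[O:9])[c:6]1ccc(-c2ccccc2)cn1`. As drawn, from left to right, this step is a Chapman rearrangement.

What is the molecule on the left? It is an imidate, built on a chain of N2, C1 and O9, with a double bond between N2 and C1. O9 is bonded to C6 of a six-membered pyridine ring.

Where in that ring does C6 stand? It stands next to the ring nitrogen, and a phenyl group sits on the ring carbon across from it.

What is the molecule on the right? It is a formamide, and it holds the same atoms as the molecule on the left. Each side of the step is one molecule, and neither bears a formal charge.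

Which bonds are new and which are gone? C6-N2 is the new bond on the product side. C6-O9 is lost. O9-C1 rises to a double bond, and C1-N2 drops to a single bond.

What has become of the two heteroatoms of the chain? O9 is now bonded to C1 alone, as a carbonyl oxygen. N2 now carries three carbon atoms: the methyl carbon, C1 and the ring carbon C6.

The two reaction energies told here are taken between the reactant and the product, each at its lowest located minimum, as the product side's energy less the reactant side's; in this class one molecule becomes another; energies, geometries and harmonic frequencies alike come from B3LYP-D3(BJ)/def2-SVP, gas phase; each species counts as an ideal gas at 1 atm, 298.15 K. This step's reaction energy is -24.1 kcal/mol in electronic energy and -22.9 kcal/mol in free energy: a correction of +1.2 kcal/mol. By itself the entropy term is +0.6 kcal/mol: no molecule is gained or lost, so little free motion is traded for vibration or back; beside the entropy term stands +0.6 kcal/mol of zero-point energy and thermal enthalpy. Over all 14,077 computed steps in which one molecule becomes another, whatever their class, none larger than 26 non-hydrogen atoms, 0.0 kcal/mol is the median correction, and from -1.7 kcal/mol to +2.8 kcal/mol lie four in five; where no class is known, nothing is added to the electronic reaction energy; keep a margin of 2.8 kcal/mol. Counting this class alone, 151 steps give a median correction of +1.0 kcal/mol, four in five between +0.4 kcal/mol and +1.9 kcal/mol; this step's own correction lies inside that range. To estimate the reaction energy in free energy of a further step of this class, add 1.0 kcal/mol to its electronic reaction energy and allow 0.9 kcal/mol, as far as that range reaches from the median; a margin here is on the correction alone, not on the reaction energy's own accuracy. On this step the coarser rule adds nothing: -24.1 kcal/mol against -22.9 kcal/mol computed, 1.2 kcal/mol apart, inside the coarser rule's margin of 2.8 kcal/mol. The class's rule, worked likewise: -24.1 kcal/mol plus 1.0 kcal/mol gives -23.1 kcal/mol, 0.2 kcal/mol from the computed -22.9 kcal/mol, inside the class's margin of 0.9 kcal/mol; of the two the class's rule lands nearer.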